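Which bonds have to be made and broken in `[CH3:1][OH:8].C1CC[C:5](=[O:3])C1>>[CH2:1]=[O:8].C1CC[CH:5]([OH:3])C1`?

As drawn, from left to right, this step is an uncatalysed transfer of two hydrogens from an alcohol to a carbonyl group.

Two bonds form, H1-C5 and H8-O3, and two break, H1-C1 and O8-H8. The alcohol is methanol: C1 is its methyl carbon, carrying three hydrogens, H1 among them, and O8 is its hydroxyl oxygen, carrying H8. The carbonyl partner is cyclopentanone, a five-membered ring in which C5 bears O3 through a double bond and has a ring methylene group on each side. H1 passes from C1 to C5, and H8 passes from O8 to O3. C1-O8 rises to a double bond, which leaves formaldehyde with two hydrogens on C1. C5-O3 drops to a single bond, which gives cyclopentanol, with C5 bearing the former H1 and the hydroxyl group of O3.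

Every barrier is taken from the separated molecules; all barriers rest on electronic energies from B3LYP-D3(BJ)/def2-SVP; every structure stays as optimised in the gas phase; a solvent model changes the energy alone. From the gas phase to a conductor-like polarizable continuum model of acetonitrile this step's barrier goes from 25.9 kcal/mol to 28.3 kcal/mol, and the shift is +2.4 kcal/mol. Among the steps counted for the class, 249 in all, the shifts centre on a median of +2.4 kcal/mol, with eight of ten inside +1.7 kcal/mol to +3.0 kcal/mol; this step belongs to those counted and lies within that span. With a further step of the class in view, the barrier in the gas phase plus 2.4 kcal/mol serves as the estimate of the one in the conductor-like model of acetonitrile, in most cases within 0.7 kcal/mol (so far does the span reach from its median); such a margin leaves the continuum model's own error aside. Put to this step, the rule gives 25.9 kcal/mol plus 2.4 kcal/mol, or 28.3 kcal/mol: to the tenth the barrier computed in the conductor-like model of acetonitrile; had nothing been added, 2.4 kcal/mol would lie between the two.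

How often such an estimate holds was counted on some computed cases of the class; for further cases it may hold less often.

This step's gas-phase barrier is better taken from ωB97M-V/def2-TZVP, which on the same geometries gives 34.7 kcal/mol.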